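`C/[C:4]([CH3:2])=[CH:6]/[CH:9]=[N:5]/c1cccc(C#N)c1>>C[C:4](=[CH2:2])/[CH:6]=[CH:9]\[NH:5]c1cccc(C#N)c1`

Read the drawing outward from the reacting atoms. C2 is a methyl carbon on C4, and H2 is one of its three hydrogens. C4 bears another methyl group and is doubly bonded to C6, a carbon with one hydrogen. C6 is singly bonded to C9, the imine carbon, which has one hydrogen of its own. The imine nitrogen, N5, has no hydrogen and carries a benzene ring with a cyano group meta to the nitrogen. As drawn, C2 stands cis to C9 across the double bond at C4, and the ring on N5 stands trans to C6 across the imine double bond.

The starting molecule is an imine conjugated with a carbon-carbon double bond; the product is a secondary amine on a diene. H2 moves from carbon to nitrogen: H2-C2 breaks and H2-N5 forms in the same step. C2-C4 rises to a double bond, leaving C2 as a methylene end. C4-C6 drops to a single bond. C6-C9 rises to a double bond, drawn with C4 and N5 cis. C9-N5 drops to a single bond, and N5 now bears the former H2 beside its ring.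

Of this reaction's class 38 reactions are computed by us and summarised on a card (the numbers of one class's reactions, counted together); each is, as drawn, a [1,5] sigmatropic shift of hydrogen from a methyl group, cis to the imine carbon and facing the lone pair of nitrogen, to the nitrogen of a 1-azadiene, giving a dienamine; all of them start from an aldimine of 3-methylbut-2-enal with a carbon group on nitrogen or an N-methyl aldimine of a 2-substituted 3-methylbut-2-enal. Measured from the minimum at the reactant end of the path, every barrier here is an electronic energy at ωB97M-V/def2-TZVP//B3LYP-D3(BJ)/def2-SVP in the gas phase. The card's median barrier is 28.9 kcal/mol, and eight of ten of its barriers lie between 28.1 kcal/mol and 29.5 kcal/mol. Tried on its own members, each left out in turn, the median of the others misses the calculated barrier by 0.5 kcal/mol on the mean; 100% of these estimates lie within two kcal/mol. For this reaction the estimate, the median of the other members, is 28.9 kcal/mol. This reaction's own calculation finds a barrier of 29.2 kcal/mol. That lies inside the span of the card's middle eight tenths. Estimate and calculation lie 0.3 kcal/mol apart, the estimate too low; on the mean the card errs by 0.5 kcal/mol, so this miss is the smaller. At the saddle point, the card has H2-N5 between 1.31 Å and 1.33 Å in eight of ten reactions and estimates 1.32 Å; calculated: 1.32 Å; the card has H2-C2 between 1.39 Å and 1.41 Å in eight of ten reactions and estimates 1.40 Å; calculated: 1.40 Å.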